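What could the forecaster see? Only the drawn structures, the bonds that change, the level and the medium. It had the reaction as I have it now: `N=[C:9]=[O:7].C=[CH2:3]>>[H]/N=[CH:9]\[O:7][CH:3]=C`. It had no energy, no length and no charge from the calculation.

I read the drawing for myself. Partner A is `C=[CH2:3]`, which bears C3 and H3, and partner B is `N=[C:9]=[O:7]`, which bears O7 and C9. H3 leaves C3 and lands on C9. O7 closes onto C3. So C9-H3 forms, C3-O7 forms, and C3-H3 breaks. C9-O7 drops to a single bond. That makes two bonds formed and one broken. The reacting atoms C3, H3, C9 and O7 make a ring of four atoms at the transition state.

Now I retell the forecaster's line of thought. The forecaster reasoned that such a ring would be very uncomfortable. It argued that the migrating hydrogen would move at angles far from linear. The forecaster thought that C3-H3 would be strong and poorly polarized for a shift onto C9. It judged that the electrophilic C9 would help the hydrogen arrive. It reasoned that O7 would attack C3 only once the pi system had been distorted. It assumed that nothing would stabilize a separation of charge. The forecaster inferred a figure for the barrier from these penalties. It reasoned that a barrier of symmetric look would put the transition state in the centre of the path. It expected C3-H3 to be stretched beyond its normal length and C3-O7 to be still long at that point. It guessed a length for each.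

Now I turn to the calculation and stay with it. I need the energy scale. Barriers are counted from the separated molecules; unless something else is named they are given in electronic energy, in the gas phase, at ωB97M-V/def2-TZVP//B3LYP-D3(BJ)/def2-SVP. I begin with the bending of the two partners. The electronic distortion energy of partner A at B3LYP-D3(BJ)/def2-SVP in the gas phase, 38.6 kcal/mol, and that of partner B, 37.9 kcal/mol, are about the same. The bookkeeping at the saddle point comes next: the 38.6 kcal/mol of electronic energy to distort partner A, the 37.9 kcal/mol of electronic energy to distort partner B and the electronic interaction energy of 17.9 kcal/mol between them add up to the barrier of 94.4 kcal/mol in electronic energy above the separated molecules at B3LYP-D3(BJ)/def2-SVP in the gas phase. Then the barrier I care about. The calculation arrives at a barrier in electronic energy above the separated molecules at ωB97M-V/def2-TZVP//B3LYP-D3(BJ)/def2-SVP in the gas phase that comes to 97.2 kcal/mol. The blind forecast of 68.0 kcal/mol for the barrier in electronic energy above the separated molecules at ωB97M-V/def2-TZVP//B3LYP-D3(BJ)/def2-SVP in the gas phase lies 29.2 kcal/mol under the calculated value.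

Now the ring itself, bond by bond. The carbon-oxygen bond in the making has C3-O7 at 1.37 Å at the product end of the path and C3-O7 at 1.90 Å at the transition state. The forecast of 1.85 Å for C3-O7 is 0.05 Å shorter than the calculated value and counts as a hit. Next I take the bond that H3 leaves. It has C3-H3 at 1.09 Å at the reactant end of the path and C3-H3 at 1.42 Å at the transition state. The forecast of 1.40 Å for C3-H3 is 0.02 Å shorter than the calculated value and counts as a hit. The bond that H3 makes at C9 has C9-H3 at 1.28 Å and C9-H3 at 1.10 Å at the product end of the path.

I want the electrons next. By bond order is meant the Wiberg bond order in the IAO basis, by charge the IAO charge, at B3LYP-D3(BJ)/def2-SVP. Where does the charge go? Partner A has given up 0.32 e of charge at the transition state, and partner B has taken up 0.32 e of charge at the transition state. On the carbon side of the new link I set C3 with a charge of -0.27 e at the reactant end of the path beside C3 with a charge of 0.04 e at the transition state. On the oxygen side I set O7 with a charge of -0.33 e at the reactant end of the path beside O7 with a charge of -0.46 e at the transition state. For the frontier orbitals, the gap from the HOMO of partner A to the LUMO of partner B at B3LYP-D3(BJ)/def2-SVP, 7.6 eV, is smaller than the gap from the HOMO of partner B to the LUMO of partner A at B3LYP-D3(BJ)/def2-SVP, 8.4 eV.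

Bond orders at the saddle point come now. The optimised structure has C9-H3 with a bond order of 0.49 at the transition state and C3-O7 with a bond order of 0.36. The bond that H3 leaves stands at C3-H3 with a bond order of 0.34, and the old carbon-oxygen bond has C9-O7 with a bond order of 1.31. How far has each bond come? C9-H3 has covered 54% of the way to its product bond order, and C3-O7 has covered 35% of the way to its product bond order. C3-H3 has covered 64% of the way to its product bond order. The three forming and breaking bonds have made 51% of their change in bond order on average. The blind forecast that the transition state would be central holds: the saddle point is central.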